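`O=C1[C@@H]2[CH2:6][C@@H:7]2[O:2]1>>O=C1[C@H]([CH3:6])[C-:7]=[O+:2]1` is the first reaction, and we begin with its four named atoms. In the reactant `O=C1[C@@H]2[CH2:6][C@@H:7]2[O:2]1` C7 is a ring carbon. It carries the hydrogen H7 and is bonded to the ring oxygen O2, to the methylene carbon C6 and to an unlabelled methine carbon. C6 is a methylene group, bonded to C7 and to that same methine carbon. O2 is the ester oxygen, with C7 on one side and the carbonyl carbon on the other. H7 is the one hydrogen on C7. The molecule is a bicycle: a four-membered lactone ring and a three-membered carbon ring share one edge. The shared edge runs from C7 to the methine carbon next to the carbonyl group.

`[H]/N=C([N:9]=C)\[C:10](C)=[CH:8]/C>>[H]/N=C1/[N+:9](=C)[C@@H:8](C)[C-:10]1C` is the second reaction, with three named atoms. In the reactant `[H]/N=C([N:9]=C)\[C:10](C)=[CH:8]/C` N9 is an imine nitrogen. It holds a terminal methylene group by a double bond and is singly bonded to the central carbon of the chain. The central carbon also has a double bond to a nitrogen that carries one hydrogen, and a single bond to C10. C10 is an alkene carbon with a methyl group. C8 is its partner in the double bond, with one hydrogen and a methyl group of its own. We are looking at an open chain, drawn free of rings and of formal charges.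

Now we mark what changes. In the lactone, C7-H7 breaks and C6-H7 forms: H7 leaves C7 and ends on C6. C7-C6 breaks, and the small carbocycle is open. O2-C7 rises to a double bond. The product `O=C1[C@H]([CH3:6])[C-:7]=[O+:2]1` keeps the four-membered ring with its carbonyl group. C6 is now a methyl group on the methine carbon, C7 has no hydrogen and is drawn with a negative formal charge, and O2 is drawn with a positive one.

In the open chain, C8-N9 forms and C10-C8 drops to a single bond. The product `[H]/N=C1/[N+:9](=C)[C@@H:8](C)[C-:10]1C` is a four-membered ring. Its members are N9, C8, C10 and the central carbon, which keeps its double bond to the outer nitrogen. N9 keeps its double bond to the methylene group and is drawn with a positive formal charge. C10, still with its methyl group, is drawn with a negative one. C8 is now a saturated carbon with a hydrogen, a methyl group and its link to nitrogen.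

We step back and look at both drawings. Each reaction starts from a neutral molecule and ends in a four-membered ring drawn with one positive and one negative formal charge, the positive one on the heteroatom and the negative one on a carbon. There the likeness on the board ends. The first reaction opens a ring and the second closes one. The lactone contains oxygen and the chain contains nitrogen. The lactone has one bond that forms and two that break, while the chain has one that forms. A hydrogen changes its place in the lactone, whereas every hydrogen of the chain stays on the atom where it started. Read off the two drawings, one or more of the bonds that form or break in the first reaction end at a hydrogen atom, in the second reaction none does; both start from one molecule and end as one.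

All barriers here stand at ωB97M-V/def2-TZVP on geometries from B3LYP-D3(BJ)/def2-SVP in the gas phase; each barrier is counted from the minimum at the reactant end of the path. Temperature 298.15 K; zero-point and thermal terms from a frequency calculation at B3LYP-D3(BJ)/def2-SVP. The first reaction's barrier in kcal/mol: electronic energy 57.3; with zero-point energy 53.7; enthalpy 53.8; free energy (harmonic, 1 atm) 53.6; free energy (low modes after Grimme, 1 M) 53.6. For the second reaction, in kcal/mol: 53.1 in electronic energy, 51.5 with zero-point energy, 51.0 as an enthalpy, 52.4 as a free energy (harmonic, 1 atm), 52.0 as a free energy (low modes after Grimme, 1 M). A move of the standard state from 1 atm to 1 M changes neither free-energy barrier: one species goes in and one saddle point comes out in each reaction. The low modes' treatment after Grimme moves the first reaction's barrier by about 0.0 and the second's by about -0.5 kcal/mol in the last step, apart from the standard state.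

Back at the drawings, we count bonds to hydrogen. The lactone has four: one on the methine carbon, two on C6 and one on C7. The open chain has ten: one on the outer nitrogen, two on the terminal methylene group, three on each of the two methyl groups and one on C8.

For the shift of H7 from C7 to C6, among the 830 reactions from one molecule, where a hydrogen goes from carbon to carbon, the zero-point step has a median of -3.7 and its first and last tenth at -5.2 and -2.7 kcal/mol: the first reaction's, -3.6 kcal/mol, lies between these two tenths. In the ring closure at C8 and N9, -1.6 kcal/mol is the second reaction's zero-point step; the 5,257 reactions from one molecule with no hydrogen among the atoms whose bonds form or break have a median of -1.9, with the first tenth at -3.3 and the last at -0.8 kcal/mol: it lies between the two tenths. Hydrogen shift and ring closure now stand next to each other: adding zero-point energy moves the first reaction's barrier by -3.6 and the second reaction's by -1.6 kcal/mol: the first reaction's step is the lower by 2.0 kcal/mol. Next to our count of bonds to hydrogen, above 2,500 cm-1 the first reaction has four modes in the reactant and three at the saddle point, the second ten and ten; in both the first count equals the number of bonds to hydrogen atoms. Sorted into the bonds to hydrogen and everything else in each molecule, the modes above 2,500 cm-1 move the first reaction's barrier by -4.7 and the second's by -0.2 kcal/mol: the first reaction's part is the lower by 4.5 kcal/mol; all other modes together move the first's by +1.1 and the second's by -1.4 kcal/mol. In our pair of a hydrogen shift and a ring closure, as in 79 of 100 pairs of this kind, the reaction with a hydrogen among the atoms whose bonds form or break has the lower zero-point step. The modes above 2,500 cm-1 are the stretches of the bonds to hydrogen; in the first reaction the hydrogen whose bond breaks has no such stretch at the saddle point, and that stretch's zero-point energy comes off the barrier. With the hydrogen shift and the ring closure side by side, in electronic energy the first reaction's barrier is the higher by 4.2 kcal/mol, in free energy (low modes after Grimme, 1 M) by 1.6 kcal/mol: the gap has shrunk by 2.6 kcal/mol.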